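`C[N:8]([SiH3:2])[C:9](c1cccc(C(F)(F)F)c1)=[O:4]>>C/[N:8]=[C:9](\c1cccc(C(F)(F)F)c1)[O:4][SiH3:2]`

`C[N:8]([SiH3:2])[CH:9]=[O:4]>>C/[N:8]=[CH:9]/[O:4][SiH3:2]`

Read from left to right, both reactions drawn here are of one class: each is a 1,3-shift of a silyl group from nitrogen to oxygen.

The single change between the two structures is the group on C9: the 3-(trifluoromethyl)phenyl member carries an aromatic ring there, the hydrogen member a hydrogen atom. The reactant of the hydrogen member is a formamide; that of the 3-(trifluoromethyl)phenyl member is a benzamide with a trifluoromethyl group at the meta position of its ring. In each reactant the amide nitrogen N8 bears a methyl group and a silyl group, whose silicon is Si2. N8 is also bonded to the carbonyl carbon C9, which holds O4 by a double bond. In both members Si2-O4 forms and Si2-N8 breaks in the same step, which carries the silyl group from nitrogen to oxygen. N8-C9 rises to a double bond, and C9-O4 drops to a single bond. The varied group sits directly on C9. This carbon is not an end of either bond that forms or breaks; it stands next to N8 and O4, the two atoms that exchange Si2. The trifluoromethyl group stands on the ring, away from the reacting atoms. Each product is a silyl imidate: N8 is doubly bonded to C9 and keeps its methyl group, O4 links C9 to the silyl group, and C9 keeps the group it had in the reactant.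

No structure is optimised anew in the solvent model: the geometries are the gas-phase ones; the kind of energy and the level stay the same throughout: electronic energy, at B3LYP-D3(BJ)/def2-SVP; both members' barriers are counted from the reactant at its lowest located minimum; no lower barrier is named where the two lie within 1.0 kcal/mol. The 3-(trifluoromethyl)phenyl member comes to a barrier of 12.1 kcal/mol in the gas phase, the hydrogen member to one of 16.5 kcal/mol; the gap is 4.4 kcal/mol, and the lower barrier is the 3-(trifluoromethyl)phenyl member's. In a conductor-like polarizable continuum model of toluene the calculation gives 12.3 kcal/mol for the 3-(trifluoromethyl)phenyl member and 16.7 kcal/mol for the hydrogen member: the 3-(trifluoromethyl)phenyl member has the lower barrier, by 4.4 kcal/mol. The 3-(trifluoromethyl)phenyl member's barrier moves by +0.2 kcal/mol from the gas phase to the conductor-like model of toluene, the hydrogen member's by +0.2 kcal/mol; the gap, the hydrogen member's barrier less the 3-(trifluoromethyl)phenyl member's, stays at +4.4 kcal/mol: unchanged to the tenth. Taking the counted pairs of the class together, 244 pairs of 171 reactions, a single barrier moves by a median of 0.4 kcal/mol, the gap of a pair by a median of 0.1 kcal/mol, signs left aside; eight of ten gaps stay within 0.3 kcal/mol; among the 162 pairs with a called gap in the gas phase the order is the same in the conductor-like model of toluene for 155, the other way round for none and too close to call for 7; this pair is among those counted. Turning to a further pair of the class, the gap in the conductor-like model of toluene is estimated as the gap in the gas phase, plus or minus 0.3 kcal/mol in eight cases of ten; the barriers themselves move at least twice as far: 0.4 kcal/mol in the median against 0.1 kcal/mol; what is counted is what the change of medium does to a pair's gap, not the error of the continuum model. Here the gap moves by 0.0 kcal/mol, which is within the allowance of 0.3 kcal/mol; and the order stands: the lower barrier is the 3-(trifluoromethyl)phenyl member's in the gas phase and in the conductor-like model of toluene.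

How often such an estimate holds was counted on some computed cases of the class; for further cases it may hold less often.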